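`COC(OC)[C:4](=[O:9])[CH:8]=[C:2]=[O:1].CO[C:7]#[CH:3]`

Two methoxy groups share the carbon bound to C4, and one methoxy group sits on C7, in the reaction `COC(OC)[C:4](=[O:9])[CH:8]=[C:2]=[O:1].CO[C:7]#[CH:3]>>COC(OC)[c:4]1[o:9][c:7](OC)[cH:3][c:2](=[O:1])[cH:8]1`. The step drawn here, read from left to right, is a [4+2] cycloaddition of an alpha-oxoketene with an alkyne to a 4H-pyran-4-one. In `COC(OC)[C:4](=[O:9])[CH:8]=[C:2]=[O:1]`, C4 is a ketone carbon: it bears O9 and the carbon with the two methoxy groups, and it is joined to C8, which carries one hydrogen. C8 is doubly bonded to the ketene carbon C2, and C2 is doubly bonded to O1. The alkyne `[CH:3]#[C:7]OC` has C7, with its methoxy group, triply bonded to C3, which carries the terminal hydrogen. Two bonds form: O9-C7 joins the ketone oxygen to the alkyne carbon with the methoxy group, and C2-C3 joins the ketene carbon to the alkyne carbon with the hydrogen. These new bonds close the six-membered ring of `CO[c:7]1[cH:3][c:2](=[O:1])[cH:8][c:4](C(OC)OC)[o:9]1`, made up of O9, C4, C8, C2, C3 and C7. In this ring, O9-C4 drops to a single bond, C4-C8 rises to a double bond, C8-C2 drops to a single bond, and C7-C3 drops to a double bond. Every barrier is taken from the separated molecules; the structures are the gas-phase ones throughout, and a solvent model is laid on them in single-point calculations; one level serves throughout, B3LYP-D3(BJ)/def2-SVP, and the energies are electronic. This step's barrier is 4.9 kcal/mol in the gas phase and 6.1 kcal/mol in a conductor-like polarizable continuum model of toluene, a shift of +1.2 kcal/mol with the change of medium. With 277 steps of this class counted, the shifts centre on a median of +1.4 kcal/mol, with eight of ten inside +0.8 kcal/mol to +1.8 kcal/mol; this step is one of the counted; it lies within that span. When a further step of the class is taken up, its barrier in the gas phase plus 1.4 kcal/mol stands for the one in the conductor-like model of toluene, the margin being 0.6 kcal/mol, the farthest that the span runs from its median; the margin is as wide as the shift scatters in the class and says nothing of a model's accuracy. With this step's own numbers the rule reads 4.9 kcal/mol plus 1.4 kcal/mol, or 6.3 kcal/mol; the barrier computed in the conductor-like model of toluene is 6.1 kcal/mol, so that 0.2 kcal/mol lies between the two, inside the margin; had nothing been added, 1.2 kcal/mol would lie between the two.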